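`CCC[C:2]#[N+:3][S-:9].C[C:8](C)=[CH2:7]>>CCC[C:2]1=[N:3][S:9][CH2:7][C:8]1(C)C`

`CCC[C:2]#[N+:3][S-:9].C[C:8](CC#N)=[CH2:7]>>CCC[C:2]1=[N:3][S:9][CH2:7][C@@:8]1(C)CC#N`

As drawn, from left to right, either reaction is a 1,3-dipolar cycloaddition of a nitrile sulfide to an alkene.

Single change between the two structures: C8 of the alkene carries two methyl groups in the methyl member, and in the cyanomethyl member one of those methyls is replaced by a cyanomethyl group. The nitrile sulfide is the same in both: a propyl chain on C2, C2 triple-bonded to N3, and S9 on N3, with the formal plus on N3 and the formal minus on S9. The alkene is a terminal one, its methylene end C7 double-bonded to C8. Both members make the same two new bonds: C2-C8 forms, and S9-C7 forms. No bond is drawn as breaking. C8-C7 drops to a single bond, and C2-N3 goes from triple to double as drawn. The varied group sits directly on a reacting atom: C8 gains a bond to C2 and keeps the group. Both products are five-membered rings running C2, N3, S9, C7, C8, with the propyl chain on C2. In the methyl member's product C8 holds two methyls; in the cyanomethyl member's product it holds a methyl and a cyanomethyl group and is a stereocentre, drawn as one configuration.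

Every barrier below is computed at B3LYP-D3(BJ)/def2-SVP in the gas phase; both kinds of energy are asked on one set of geometries, optimised at B3LYP-D3(BJ)/def2-SVP, with the harmonic frequencies from there; a gap is called only where it is larger than 1.0 kcal/mol; the zero of both barriers is the separated molecules; the free energies are for 298.15 K, each molecule taken as an ideal gas at 1 atm; the free energy, unlike the electronic energy, counts that two separate molecules give up free motion to reach one saddle point.

The methyl member's barrier stands at 8.7 kcal/mol and the cyanomethyl member's at 6.9 kcal/mol in electronic energy; the gap is 1.8 kcal/mol, and the lower barrier is the cyanomethyl member's.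

In free energy, the methyl member has a barrier of 22.1 kcal/mol and the cyanomethyl member one of 21.1 kcal/mol: the two lie 1.0 kcal/mol apart, too close to call.

From electronic energy to free energy the methyl member's barrier moves by +13.4 kcal/mol and the cyanomethyl member's by +14.2 kcal/mol; the cyanomethyl member's barrier less the methyl member's makes a gap of -1.8 kcal/mol before the change and of -1.0 kcal/mol after, a move of 0.8 kcal/mol.

Taking the counted pairs of the class together, 522 pairs of 364 reactions, a gap moves by 0.5 kcal/mol in the median where a barrier moves by 13.0 kcal/mol (sizes alone), and by 1.0 kcal/mol or less in eight pairs of ten; among the 284 pairs with a called gap in electronic energy the order is the same in free energy for 229, the other way round for 1 and too close to call for 54; this pair is among those counted.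

Turning to a further pair of the class, what the gap is in electronic energy serves as the estimate in free energy, and 1.0 kcal/mol is what eight of ten keep within; against a gap's 0.5 kcal/mol, a barrier's own median move is 13.0 kcal/mol: twice as much or more; these numbers leave aside how near the harmonic treatment comes to the truth.

Here the gap moves by 0.8 kcal/mol and so lies within the 1.0 kcal/mol that eight of ten keep; and the order that is called in electronic energy cannot be called in free energy.

How often such an estimate holds was counted on some computed cases of the class; for further cases it may hold less often.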